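Study note, one step, read from the drawing: `Cn1cc[n:5]c1.C1CCC([CH2:7][Cl:2])C1>>Cn1cc[n+:5]([CH2:7]C2CCCC2)c1.[Cl-:2]`. One partner is a ring of five atoms with two nitrogens, and one of those nitrogens carries a methyl group. The other partner is a ring of five carbons with a chloromethyl arm. N5 is the ring nitrogen without the methyl group, bonded to two ring carbons. C7 is the methylene carbon of the arm: it bears Cl2 and is bonded to the cyclopentyl ring. Both partners are neutral as drawn. On the right N5 bears a formal positive charge and is bonded to C7, and Cl2 stands alone as chloride. Comparing the two sides, N5-C7 forms and C7-Cl2 breaks.

As drawn, from left to right, this step is a Menshutkin-type alkylation of an azine or azole at nitrogen by an alkyl halide.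

From the structures alone, what would the climb look like? The forecaster judged N5 a good neutral nucleophile. It judged the primary carbon C7 favourable for attack from the side opposite Cl2. It reasoned that turning two neutral partners into an ion pair should make the step pay for charge separation. The forecaster expected the cyclopentyl ring next to C7 to push the barrier up. For the far end of the path the forecaster expected a mild gain in energy. It reasoned that solvation of the two ions should roughly pay for separating the charges. It argued that the new nitrogen-carbon bond should outweigh the lost carbon-chlorine bond.

Now for what "the barrier" means. One saddle point can be quoted as several numbers, all of them correct, and each needs its conditions stated with it. My convention for these notes: unless the sentence names something else, read every energy as electronic energy at ωB97M-V/def2-TZVP on geometries from B3LYP-D3(BJ)/ma-def2-SVP (with p functions on hydrogen) in a conductor-like polarizable continuum model of acetonitrile and every barrier as measured from the complex of the two partners; the geometries were optimised in that medium too. On that footing the calculation assigns the step a 25.5 kcal/mol barrier at ωB97M-V/def2-TZVP//B3LYP-D3(BJ)/ma-def2-SVP (with p functions on hydrogen) in a conductor-like polarizable continuum model of acetonitrile, in electronic energy, above the complex of the two partners.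

The blind forecast of 25.0 kcal/mol for the barrier in electronic energy above the complex of the two partners at ωB97M-V/def2-TZVP//B3LYP-D3(BJ)/ma-def2-SVP (with p functions on hydrogen) in a conductor-like polarizable continuum model of acetonitrile was 0.5 kcal/mol too low, which counts as a hit.

Next question: what happens to that number when the three structures stay fixed and only the method for the energy changes? Five levels can go side by side. With the saddle point and the minima on both sides kept as optimised at B3LYP-D3(BJ)/ma-def2-SVP (with p functions on hydrogen), the barrier in electronic energy above the complex of the two partners in a conductor-like polarizable continuum model of acetonitrile comes to 19.6 kcal/mol at B3LYP-D3(BJ)/ma-def2-SVP (with p functions on hydrogen), 21.3 kcal/mol at B3LYP-D3(BJ)/def2-TZVP, 26.3 kcal/mol at M06-2X/def2-TZVP, 26.4 kcal/mol at ωB97X-D/def2-TZVP and 25.5 kcal/mol at ωB97M-V/def2-TZVP. I note these without ranking them.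

Last question: where does the step lead?

The path has a -23.1 kcal/mol reaction energy at B3LYP-D3(BJ)/ma-def2-SVP (with p functions on hydrogen) in a conductor-like polarizable continuum model of acetonitrile, in electronic energy, between the minima at the two ends of the path.

The step shows a -14.7 kcal/mol reaction energy at ωB97M-V/def2-TZVP//B3LYP-D3(BJ)/ma-def2-SVP (with p functions on hydrogen) in a conductor-like polarizable continuum model of acetonitrile, in electronic energy, between the minima at the two ends of the path.

The blind forecast of -6.0 kcal/mol for the reaction energy in electronic energy between the minima at the two ends of the path at ωB97M-V/def2-TZVP//B3LYP-D3(BJ)/ma-def2-SVP (with p functions on hydrogen) in a conductor-like polarizable continuum model of acetonitrile was 8.7 kcal/mol too high.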